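Notes to self on this one: look at the two partners before any energy. One partner is `CC(C)(C)[CH:9]=[N+:8]=[N-:6]`. C9 carries a tert-butyl group and one hydrogen and is bonded to N8, which is bonded to the terminal N6. As drawn, N8 holds the formal plus charge and N6 the formal minus charge. The other partner is `c1cc([C:5]#[CH:4])ccn1`. Its triple bond C5-C4 has a pyridine ring on C5, joined through the ring carbon opposite the ring nitrogen, and a lone hydrogen on C4. So each partner has one substituted end, C9 on one and C5 on the other, while N6 and C4 carry no carbon group.

The two ends of one partner must meet the two ends of the other, and that can go two ways. The substituted carbon at carbon path is `CC(C)(C)[CH:9]=[N+:8]=[N-:6].c1cc([C:5]#[CH:4])ccn1>>CC(C)(C)[C@H:9]1[N:8]=[N:6][CH:4]=[C:5]1c1ccncc1`, where C9-C5 forms and N6-C4 forms. The substituted carbon at nitrogen path is `CC(C)(C)[CH:9]=[N+:8]=[N-:6].c1cc([C:5]#[CH:4])ccn1>>CC(C)(C)[C@@H:9]1[N:8]=[N:6][C:5](c2ccncc2)=[CH:4]1`, where C9-C4 forms and N6-C5 forms. Either way two new bonds close a ring of five atoms: C9, N8, N6 and the two alkyne carbons. In the drawing, C9-N8 drops to a single bond and C5-C4 drops to a double bond on both paths. The products differ in one place: C5, with its pyridine ring, ends up joined to C9 in one and to N6 in the other.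

The forecaster reasoned that the tert-butyl group would push electron density toward C9 and make it the clearly nucleophilic end. The forecaster argued that C4 would be the site most open to attack by a nucleophile, because negative charge developing on C5 could spread into the pyridine ring. The forecaster thought that joining C9 to C4 and N6 to C5 would be the electronically preferred pairing. The forecaster judged that bringing C9 up to C5 would press the tert-butyl group and the pyridine ring together across the forming bond. The forecaster expected that the substituted carbon at nitrogen path would have the lower barrier.

Here the level is ωB97M-V/def2-TZVP//B3LYP-D3(BJ)/def2-SVP in the gas phase, energies are told in electronic energy and a barrier is measured from the separated molecules, save where something else is named. The blind forecast that the substituted carbon at nitrogen path would have the lower barrier does not hold: the barrier in electronic energy above the separated molecules at ωB97M-V/def2-TZVP//B3LYP-D3(BJ)/def2-SVP in the gas phase on the substituted carbon at carbon path, 12.9 kcal/mol, and that on the substituted carbon at nitrogen path, 12.0 kcal/mol, are about the same.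

Next, the two transition states. On both paths the reacting atoms form a ring of five atoms there. The bond orders are of Wiberg's kind, in the IAO basis, at B3LYP-D3(BJ)/def2-SVP.

How far has each forming bond come on the substituted carbon at carbon path? C9-C5 has made 27% of its change in bond order at the transition state of the substituted carbon at carbon path, and N6-C4 has made 27% of its change in bond order. At the transition state of the substituted carbon at carbon path, N6-C4 and C9-C5 are about equally far along.

The same question for the substituted carbon at nitrogen path: C9-C4 has made 32% of its change in bond order at the transition state of the substituted carbon at nitrogen path, and N6-C5 has made 16% of its change in bond order. C9-C4 is further along than N6-C5 at the transition state of the substituted carbon at nitrogen path.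

Now the two barriers side by side: the barrier in electronic energy above the separated molecules at ωB97M-V/def2-TZVP//B3LYP-D3(BJ)/def2-SVP in the gas phase of the substituted carbon at nitrogen path and that of the substituted carbon at carbon path lie 0.9 kcal/mol apart, which counts as about the same. The substituted carbon at nitrogen path and the substituted carbon at carbon path lie too close to name a winner.

What sets the two saddle points apart? Start with overall progress. The mean share of their change in bond order that the two forming bonds have made at the transition state of the substituted carbon at carbon path, 27%, and that at the transition state of the substituted carbon at nitrogen path, 24%, are about the same. The transition state is early in both paths.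

And the balance between the two forming bonds? The synchronicity at the transition state of the substituted carbon at carbon path, 1.00, is larger than that at the transition state of the substituted carbon at nitrogen path, 0.67.

Now the products. The reaction energy in electronic energy between the separate, relaxed molecules of the two sides at ωB97M-V/def2-TZVP//B3LYP-D3(BJ)/def2-SVP in the gas phase on the substituted carbon at nitrogen path, -60.7 kcal/mol, is lower than that on the substituted carbon at carbon path, -58.5 kcal/mol.

A last pair of barriers to keep beside these: the barrier in electronic energy above the separated molecules at B3LYP-D3(BJ)/def2-SVP in the gas phase on the substituted carbon at nitrogen path, 8.0 kcal/mol, is lower than that on the substituted carbon at carbon path, 9.5 kcal/mol.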